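Question: for the hydrogen shift `c1no[c:1](=[O:9])[nH:5]1>>c1no[c+:1]([OH:9])[n-:5]1`, how high is the barrier, and by how much does the number move when the same saddle point and minima are taken to other levels of theory?

Answer. Start with the drawn structures. The reactant `[O:9]=[c:1]1[nH:5]cno1` is a five-membered ring. Its ring carbon C1 carries the oxygen O9 outside the ring by a double bond. Within the ring, C1 stands between a ring oxygen on one side and the nitrogen N5 on the other. N5 bears the hydrogen H5, and its other ring neighbour is a carbon with one hydrogen, which is in turn joined to a second ring nitrogen. In the product `[OH:9][c+:1]1[n-:5]cno1` the hydrogen sits on O9, C1 is drawn with a positive formal charge and N5 with a negative one.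

The bond changes can be read from this. N5-H5 breaks and O9-H5 forms, while O9-C1 drops to a single bond. H5 moves between two atoms that are both bonded to C1, so at the saddle point the reacting atoms H5, N5, C1 and O9 form a ring of four atoms. No further molecule takes part in the transfer.

Two questions are open. What does the climb to this four-membered saddle point cost? And how does the product end of the path stand against the reactant end at each level?

A convention is needed for the energies: the level is B3LYP-D3(BJ)/def2-SVP in the gas phase and the energies are given in electronic energy, unless something else is named; a barrier is counted from the minimum at the reactant end of the path. On the barrier, with the saddle point and the minima on both sides kept as optimised at B3LYP-D3(BJ)/def2-SVP, the barrier in electronic energy above the minimum at the reactant end of the path in the gas phase comes to 56.2 kcal/mol at B3LYP/def2-SVP, 56.2 kcal/mol at M06-2X/def2-TZVP, 55.5 kcal/mol at ωB97M-V/def2-TZVP and 56.4 kcal/mol at B3LYP-D3(BJ)/def2-SVP.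

Now the reaction energies, one after another. The calculation gives a reaction energy of 10.2 kcal/mol in electronic energy between the minima at the two ends of the path at B3LYP/def2-SVP//B3LYP-D3(BJ)/def2-SVP in the gas phase. Next it gives a reaction energy of 10.6 kcal/mol in electronic energy between the minima at the two ends of the path at B3LYP-D3(BJ)/def2-SVP in the gas phase. Then the calculation yields a reaction energy of 6.7 kcal/mol in electronic energy between the minima at the two ends of the path at M06-2X/def2-TZVP//B3LYP-D3(BJ)/def2-SVP in the gas phase. Finally it yields a reaction energy of 7.4 kcal/mol in electronic energy between the minima at the two ends of the path at ωB97M-V/def2-TZVP//B3LYP-D3(BJ)/def2-SVP in the gas phase.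

What remains is the movement of the barrier. To begin, at B3LYP-D3(BJ)/def2-SVP, in electronic energy, the D3(BJ) dispersion term moves the barrier, counted from the minimum at the reactant end of the path, by 0.2 kcal/mol, which counts as about the same. Next, going from B3LYP-D3(BJ)/def2-SVP to M06-2X/def2-TZVP//B3LYP-D3(BJ)/def2-SVP, in electronic energy in the gas phase, moves the barrier, counted from the minimum at the reactant end of the path, by 0.2 kcal/mol, which counts as about the same. Finally, going from B3LYP-D3(BJ)/def2-SVP to ωB97M-V/def2-TZVP//B3LYP-D3(BJ)/def2-SVP, in electronic energy in the gas phase, moves the barrier, counted from the minimum at the reactant end of the path, by 0.9 kcal/mol, which counts as about the same.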